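Look at the reaction `N#CC[N:9]=[N+:7]=[N-:4].N#Cc1cccc([C:6]#[CH:3])c1>>N#CC[n:9]1[n:7][n:4][cH:3][c:6]1-c1cccc(C#N)c1` and start with the bonds. Two have to be made: N9-C6 and N4-C3. Which has to be broken? No atom leaves either molecule and no link between two atoms is cut, but the drawing does change. C6-C3 starts as the triple bond of the alkyne and ends as a bond of the new ring. N7-N4 starts in the azide chain, where N7 carries a formal plus and N4 a formal minus, and ends in that ring as well.

The step drawn here, read from left to right, is a 1,3-dipolar cycloaddition of an azide to an alkyne.

What does the product look like? Read it off the labels. The ring has five atoms: N9, N7, N4, C3 and C6. The cyanomethyl group stays on N9, the cyanophenyl group stays on C6, and the hydrogen stays on C3.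

The saddle point and the minima on both sides were optimised at B3LYP-D3(BJ)/def2-SVP in gas phase. Every other level here is a single point on those geometries. Three questions are open. How high is the barrier? How far does that number differ from level to level? And what is the energy of the whole step?

We need a convention for the energies: energies are given in electronic energy at B3LYP-D3(BJ)/def2-SVP in the gas phase and a barrier is counted from the separated molecules, unless something else is named.

Take the shifts next, one level at a time. With B3LYP-D3(BJ)/def2-SVP as the reference, B3LYP-D3(BJ)/6-31G(d)//B3LYP-D3(BJ)/def2-SVP gives a barrier, counted from the separated molecules, that is 1.5 kcal/mol lower, in electronic energy in the gas phase. With B3LYP-D3(BJ)/def2-SVP as the reference, PBE0-D3(BJ)/def2-TZVP//B3LYP-D3(BJ)/def2-SVP gives a barrier, counted from the separated molecules, that is 3.1 kcal/mol higher, in electronic energy in the gas phase.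

Now for the barriers themselves. On the geometries optimised at B3LYP-D3(BJ)/def2-SVP, the saddle point's and those of the minima on both sides, the barrier in electronic energy above the separated molecules in the gas phase comes to 11.6 kcal/mol at B3LYP-D3(BJ)/def2-SVP, 10.1 kcal/mol at B3LYP-D3(BJ)/6-31G(d) and 14.7 kcal/mol at PBE0-D3(BJ)/def2-TZVP.

And the whole step, from the two reactants to the ring? At the geometry's own level, the calculation arrives at a reaction energy that comes to -73.0 kcal/mol in electronic energy between the separate, relaxed molecules of the two sides at B3LYP-D3(BJ)/def2-SVP in the gas phase. Next in the same order of levels comes a reaction energy that comes to -74.5 kcal/mol in electronic energy between the separate, relaxed molecules of the two sides at B3LYP-D3(BJ)/6-31G(d)//B3LYP-D3(BJ)/def2-SVP in the gas phase. The remaining level gives a reaction energy that comes to -75.7 kcal/mol in electronic energy between the separate, relaxed molecules of the two sides at PBE0-D3(BJ)/def2-TZVP//B3LYP-D3(BJ)/def2-SVP in the gas phase. Outside that comparison, for steps of this kind the more reliable ωB97M-V/def2-TZVP puts the reaction energy about 3 kcal/mol higher than PBE0-D3(BJ)/def2-TZVP does, which would make it about -73 kcal/mol for this step. ωB97M-V/def2-TZVP also gives this step a barrier of 17.5 kcal/mol.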